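The alkyne `[CH:6]#[C:3]C(C)(C)C` is terminal: C3 bears a tert-butyl group, C6 bears one hydrogen, and a triple bond joins the two carbons. The boron compound `C[B:4](C)[Cl:9]` has three groups on B4, namely two methyl groups and Cl9. The reaction as drawn is `CC(C)(C)[C:3]#[CH:6].C[B:4](C)[Cl:9]>>CC(C)(C)/[C:3](=[CH:6]/[Cl:9])[B:4](C)C`. The step drawn here, read from left to right, is a haloboration of an alkyne, boron and the halogen adding to one side over four centres. In the structure on the right, B4 stands on C3, the carbon with the tert-butyl group, and Cl9 stands on C6, the carbon with the hydrogen. Two bonds form and one breaks: C3-B4 and C6-Cl9 form, B4-Cl9 breaks. The link between C3 and C6 is drawn triple on the left and double on the right. On that drawn double bond, B4 and Cl9 stand on the same side. Each of C3 and C6 gains one new neighbour, and Cl9 changes its neighbour from B4 to C6. The hydrogen on C6 and the tert-butyl group on C3 stay where they are, as do the two methyl groups on B4.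

Following this step along its path calls for a convention: here the level is B3LYP-D3(BJ)/def2-SVP in the gas phase, energies are told in electronic energy and a barrier is measured from the complex of the two partners, save where something else is named. For the changing bonds, the bond orders are of Wiberg's kind, in the IAO basis. On the climb, the distance to look at is C3-B4, with C6-Cl9 and B4-Cl9 beside it. 24% into the stretch of the path in which the bonds change, the electronic energy at B3LYP-D3(BJ)/def2-SVP in the gas phase stands at 16.9 kcal/mol above the complex of the two partners; C3-B4 is 2.16 Å long (bond order 0.23), C6-Cl9 is 2.69 Å long (0.02), B4-Cl9 is 1.87 Å long (0.94). Where does the transition state lie? The transition state is reached at 45% of the stretch of the path in which the bonds change. How high is it? The computed saddle point has a barrier that comes to 22.9 kcal/mol in electronic energy above the complex of the two partners at B3LYP-D3(BJ)/def2-SVP in the gas phase. Beside it stands a barrier that comes to 24.2 kcal/mol in electronic energy above the complex of the two partners at ωB97M-V/def2-TZVP//B3LYP-D3(BJ)/def2-SVP in the gas phase. How far have the bond changes come at this saddle point? Judged by how far the bond changes have come at the transition state, 41% on average (under 40% early, over 60% late), the transition state is central; the per cent of the stretch says where it lies on the way, which is another measure. Which of the two new bonds, C3-B4 or C6-Cl9, has come further at the transition state? C3-B4 is further along than C6-Cl9 at the transition state. Along the path the bonds change in one stage. Past the transition state, the atom to look at is Cl9, the one that changes its partner from B4 to C6. 99% into the stretch of the path in which the bonds change, the electronic energy at B3LYP-D3(BJ)/def2-SVP in the gas phase stands at 2.2 kcal/mol below the complex of the two partners; C3-B4 is 1.58 Å long (bond order 0.93), C6-Cl9 is 1.80 Å long (0.96), B4-Cl9 is 2.59 Å long (0.17). The path goes on beyond the point at 99% of that stretch: the energy there is still 3.6 kcal/mol above the minimum at the product end of the path. The calculation gives a reaction energy of -5.8 kcal/mol in electronic energy between the minima at the two ends of the path at B3LYP-D3(BJ)/def2-SVP in the gas phase.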